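`O=C1CC[N+:4](=[CH2:2])[N-:3]1.COC(=O)O[CH:7]=[CH2:5]`

Which bonds have to be made and broken among C2, C5, N3, N4 and C7 in `O=C1CC[N+:4](=[CH2:2])[N-:3]1.COC(=O)O[CH:7]=[CH2:5]>>COC(=O)O[C@@H:7]1[N:3]2C(=O)CC[N:4]2[CH2:2][CH2:5]1`?

The step drawn here, read from left to right, is a 1,3-dipolar cycloaddition of an azomethine imine to an alkene.

Two bonds form, C2-C5 and N3-C7, each joining an atom of one molecule to an atom of the other. No atom leaves its partner. C2-N4 drops to a single bond, and C5-C7 drops to a single bond.

What is the azomethine imine here? It is a five-membered ring of N4, N3, a carbonyl carbon and two methylene carbons. N4 bears the formal positive charge and holds C2, a methylene end outside the ring, through a double bond. N3 bears the formal negative charge and is bonded to N4 and to the carbonyl carbon.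

What is the other molecule? It is an alkene of two carbons. C5 is its methylene end, and C7 carries one hydrogen and the oxygen of the methoxycarbonyloxy group.

What stands on the product side? There is one neutral molecule, with two five-membered rings that share N3 and N4. The new ring runs through N3, C7, C5, C2 and N4. C7 is drawn as a stereocentre, with the methoxycarbonyloxy group on it.

Each reaction energy is taken between the separate, relaxed molecules of the two sides; the two levels differ in how the energy is computed, not in the structures: the geometries are those of B3LYP-D3(BJ)/def2-SVP; electronic energies in the gas phase are used throughout. At B3LYP/def2-SVP this step's reaction energy is -38.0 kcal/mol; at B3LYP-D3(BJ)/def2-SVP it is -45.5 kcal/mol; that is a shift of -7.5 kcal/mol. In this class, with 494 steps counted, shifts run from -10.2 kcal/mol to -7.3 kcal/mol in eight cases of ten, with a median of -8.6 kcal/mol; this step is among those counted and lies inside that span. Given a further step of the class, the reaction energy at B3LYP-D3(BJ)/def2-SVP is estimated as the one at B3LYP/def2-SVP less 8.6 kcal/mol; 1.6 kcal/mol is the margin, as far as that span reaches from the median; it is the shift's spread that the margin measures: how near either level comes to the true value is another matter. Worked on this step, -38.0 kcal/mol less 8.6 kcal/mol makes -46.6 kcal/mol; at B3LYP-D3(BJ)/def2-SVP the calculation gives -45.5 kcal/mol, 1.1 kcal/mol away, inside the margin; the rule aside, 7.5 kcal/mol separates the value at B3LYP/def2-SVP from the value at B3LYP-D3(BJ)/def2-SVP.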